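What could the forecaster see, and what could it not? It saw the drawn structures, the bonds that change and the method and medium of the calculation, and it saw no number. The reaction as drawn is `C(c1scc(C2=C(C)[C@@H](CC2)[N:8](CCC[CH2:9][Br:7])CC#C)n1)#C>>C1C[CH2:9][N+:8]([C@H]2C(C)=C(CC2)c2nc(C#C)sc2)(C1)CC#C.[Br-:7]`. The step is a ring closure in which an amine expels bromide from its own chain. The drawn structures fix what must change: N8-C9 forms, C9-Br7 breaks, and the product side carries a formal positive charge on N8 beside a bromide anion. What has to be known, then? The height of the barrier, and the two lengths at the saddle point.

From the structures alone, the forecaster reasoned that a neutral molecule becoming an ion pair would have only the mutual attraction of its charges for stabilisation. The forecaster thought this separation of charge would push the barrier up. It thought the tether would spare the positioning cost, though only in part in electronic energy. The forecaster reasoned, mistakenly, that a five-membered closure could not reach a linear arrangement of nitrogen, carbon and bromine; with the bromine outside the forming ring, a nearly linear one is readily reached. The forecaster argued that the propargyl group would make the nitrogen a weaker nucleophile. It judged that the cyclopentenyl substituent would get in the way of a four-coordinate nitrogen. Bromide was thought to be a good leaving group that would keep the barrier in check. The forecaster weighed these effects into one figure for the barrier. For the geometry, the forecaster reasoned that the absence of stabilisation would make the transition state late. The forecaster expected the carbon-bromine bond to be strongly stretched there. It expected the forming nitrogen-carbon bond to be fairly short because of that late character and the constraint of the tether.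

What does the calculation say to each of these? A neural network potential named OrbMol v2 gave the structures and energies. Gas-phase electronic energy is meant, measured from the minimum on the reactant side, where nothing else is named.

How much energy separates the two sides? The step carries a 15.7 kcal/mol reaction energy, between the two end minima, where the products remain together as an ion pair. And how high is the climb between them? The calculation yields a barrier of 27.4 kcal/mol, and the blind guess of 24.0 kcal/mol for the barrier came out 3.4 kcal/mol too low. The path was traced from a single initial conformer.

Next comes the saddle point itself, and what has to be known there is how far each bond has changed. GFN2-xTB supplied the bond orders, of Wiberg's kind. The saddle point shows N8-C9 with a bond order of 0.37 at the saddle beside C9-Br7 with a bond order of 0.51.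

And the lengths? For the bond that breaks, the optimised structures have C9-Br7 measuring 1.95 Å at the reactant end of the path and C9-Br7 at 2.54 Å in the transition structure. The forecast of 2.55 Å for C9-Br7 proved 0.01 Å too long.

That leaves the bond that forms. The computed structures have N8-C9 measuring 1.54 Å at the product end of the path and N8-C9 at 1.99 Å at the saddle. The forecast of 2.05 Å for N8-C9 was 0.06 Å too long. The potential aims to copy ωB97M-V in def2-TZVPD. The reaction energy is uphill only because nothing solvates the ions in the gas phase: in a polar solvent such a ring closure runs downhill, to the ammonium salt.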